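The bonds to be made and broken stand in the drawn reaction `CC[C@@]1(C(=O)OC)C[C@@H:7]2[CH:9]=[CH:2][C@H:6]1[N:8]=[N:1]2>>CC[C@@]1(C(=O)OC)C[CH:7]=[CH:9][CH:2]=[CH:6]1.[N:1]#[N:8]`: C7-N1 and N8-C6 break, and no two atoms that were apart become bonded. The reactant is one neutral molecule that holds a nitrogen-nitrogen double bond, N1-N8, with N1 joined to C7 and N8 joined to C6. Two carbon links also run between C7 and C6. One passes through C9 and C2, which share a carbon-carbon double bond. The other passes through a methylene group, bonded to C7, and a quaternary carbon, bonded to C6. That quaternary carbon bears an ethyl group and a methyl ester group. C6, C7, C2 and C9 each bear one hydrogen, and neither nitrogen bears a substituent beyond its ring bonds. The one molecule gives two: N1 and N8 leave as dinitrogen, their double bond now a triple bond. In the carbon ring, C2-C9 drops to a single bond, and C7-C9 and C6-C2 each rise to a double bond. The new product is a six-membered carbon ring with two double bonds, in which C7 and C6 bear no nitrogen.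

Of this reaction's class 49 reactions are computed by us and summarised on a card (the numbers of one class's reactions, counted together); each is, as drawn, a retro-Diels-Alder loss of dinitrogen from the bridged adduct of an azine and an alkene or allene; these reactions all start from the adduct of 3-methyl-1,2,4,5-tetrazine, pyridazine or a 1,2,4-triazine, and a monosubstituted alkene, an (E)-1,2-disubstituted alkene, a 1,1-disubstituted or trisubstituted alkene, or a cyclopropene; each holds 14 to 17 non-hydrogen atoms in all. Measured from the minimum at the reactant end of the path, every barrier here is an electronic energy at ωB97M-V/def2-TZVP//B3LYP-D3(BJ)/def2-SVP in the gas phase. 11.2 kcal/mol is the card's median barrier, and 9.3 kcal/mol to 12.3 kcal/mol holds eight of ten of its barriers. On its own members, one left out at a time, the card's estimate errs by 1.3 kcal/mol on the mean and stays within two kcal/mol for 88% of them. The other members' median gives this reaction 11.2 kcal/mol. Computed, this reaction's barrier comes to 10.5 kcal/mol. This barrier lies inside the span in which eight of ten of the card's barriers lie. By 0.7 kcal/mol the estimate is too high: a miss smaller than the card's mean error, 1.3 kcal/mol. The two breaking bonds go by length on the card: the shorter of each reaction with the shorter ones, the longer with the longer; at the saddle point, the shorter breaking bond (N8-C6 here) measures 1.77 Å to 1.82 Å in eight of ten of the card's reactions, 1.80 Å by the card's estimate and 1.82 Å in the calculation; the longer breaking bond (C7-N1 here) measures 1.81 Å to 1.86 Å in eight of ten of the card's reactions, 1.83 Å by the card's estimate and 1.83 Å in the calculation.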